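The ring of five atoms in which the bonds change at the saddle point joins the three nitrogens of the azide to the two alkene carbons in the reaction `N#CC[N:3]=[N+:5]=[N-:2].CC[C:4](C)=[CH2:9]>>CC[C@@:4]1(C)[N:3](CC#N)[N:5]=[N:2][CH2:9]1`. In the azide, N3 carries the cyanomethyl group and begins the chain N3, N5, N2; N5 in the middle bears the formal positive charge and the terminal N2 bears the formal negative charge. The cyano group stands outside the reacting atoms and appears unchanged in the product. In the alkene, C4 is the disubstituted carbon, with a methyl and an ethyl group, and C9 is the methylene end. Two new bonds form: N3-C4 forms between the substituted azide nitrogen and the disubstituted carbon, and N2-C9 forms between the terminal nitrogen and the methylene end. C4-C9, a double bond in the alkene, drops to a single bond, and N3-N5 drops to a single bond as well. N5 and N2 are drawn doubly bonded on both sides of the arrow, and the product as drawn bears no formal charges. That product is a five-membered ring of three adjacent nitrogens and two carbons. In it, N3 has three single bonds, to the cyanomethyl carbon, to C4 and to N5. C4 carries the methyl group, the ethyl group, N3 and C9, four different substituents, and is drawn in one configuration. C9 is a ring methylene bonded to N2 and C4.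

Each number in a solvent rests on single points at the gas-phase geometries, in electronic energy at B3LYP-D3(BJ)/def2-SVP, and is set against the gas phase; the barrier is counted from the complex of the two partners; up to 0.5 kcal/mol counts as about the same. The calculation gives a barrier of 17.5 kcal/mol in the gas phase. The conductor-like model raises the barrier by 0.2 kcal/mol in acetonitrile and raises it by 0.2 kcal/mol in toluene: both count as about the same as in the gas phase. SMD lowers the barrier by 0.1 kcal/mol in acetonitrile and lowers it by 0.4 kcal/mol in toluene: both count as about the same as in the gas phase. The two continuum models part most for toluene: SMD gives a barrier 0.6 kcal/mol lower than the conductor-like model. The charges are IAO charges. The labelled atoms are, as drawn, N3, N5 and N2 of the azide and C4 and C9 of the alkene; at them N3-C4 and N2-C9 form, and N3-N5 and C4-C9 drop to single bonds. At the transition state the labelled atoms bear 0.15 e less charge, signs aside, than at the reactant end of the path. Take 100 steps computed alike whose labelled atoms bear over 0.10 e less charge, signs aside, at the transition state: acetonitrile in the conductor-like model lowers the barrier in 31 of them, leaves it about the same in 37 and raises it in 32; this step is among the 37 with about the same barrier; in SMD acetonitrile leaves this step's barrier about the same.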